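Bonds to make and break in `[OH:8][CH2:6][CH3:3].ON[CH:4]=[CH2:1]>>[O:8]=[CH2:6].ON[CH:4]([CH3:1])[CH3:3]`: H8-C1 and C3-C4 form, O8-H8 and C6-C3 break. Steps of two public data sets, computed anew, with the same pattern of forming, breaking and order-changing bonds between the same elements make up its class.

Left-hand side, molecule by molecule. One molecule is ethanol: C3 is its methyl carbon with three hydrogens, C6 its methylene carbon with two hydrogens, O8 the hydroxyl oxygen, and H8 the hydrogen on O8. The other molecule, `[CH2:1]=[CH:4]NO`, is hydroxylamine with a vinyl group on nitrogen: C4 is the vinyl carbon bonded to that nitrogen and bears one hydrogen, and C1 is the terminal methylene carbon with two hydrogens. The nitrogen also carries one hydrogen and the hydroxyl group, and none of these bonds changes. All four species are neutral as drawn, with no formal charges anywhere.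

Two things pass between the molecules. H8 leaves O8 and lands on C1, and the methyl group, C3 with its three hydrogens, leaves C6 and lands on C4. Ethanol hands over a hydrogen and a methyl group, and they end up across the vinyl double bond: hydrogen on the methylene end, methyl on the carbon bearing nitrogen. C6-O8 rises to a double bond. C4-C1 drops to a single bond. At the saddle point the reacting atoms form a ring of six atoms: H8, O8, C6, C3, C4 and C1.

What is new on the right: `[CH2:6]=[O:8]`, formaldehyde, whose C6 bears two hydrogens and a double bond to O8; and `[CH3:1][CH:4]([CH3:3])NO`, in which C4 now bears two methyl groups, one hydrogen and the nitrogen, the vinyl group having become an isopropyl group.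

On geometries from B3LYP-D3(BJ)/def2-SVP throughout: electronic energies in the gas phase, with barriers from the separated molecules. The barrier of this step: 71.6 kcal/mol at B3LYP/def2-SVP; 65.4 kcal/mol at B3LYP-D3(BJ)/def2-SVP; the move, -6.2 kcal/mol. Among the 68 steps of its class computed alike the median move is -6.6 kcal/mol; between -8.1 kcal/mol and -5.6 kcal/mol lie eight of ten: this step lies inside that span. In eight of ten or more of these steps the class's median, added to the barrier at B3LYP/def2-SVP, gave the barrier at B3LYP-D3(BJ)/def2-SVP to within 1.5 kcal/mol: on a next step of the class computed alike allow for that much. This step's own sum, 65.0 kcal/mol, misses its barrier at B3LYP-D3(BJ)/def2-SVP by 0.4 kcal/mol: within the allowance; with nothing added the two barriers lie 6.2 kcal/mol apart; this step is one of the 68 steps counted.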